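`CO[C:5]1=[CH:2][C:3](=O)[C@@H:9]1OC(C)(C)C>>CO/[C:5]([CH:2]=[C:3]=O)=[CH:9]/OC(C)(C)C`

`CO[C:5]1=[CH:2][C:3](=O)[C@@H:9]1CC#N>>CO/[C:5]([CH:2]=[C:3]=O)=[CH:9]/CC#N`

The two reactions drawn here belong to one class: read from left to right, each is an electrocyclic ring opening of a cyclobutenone to a vinylketene.

The two starting materials differ at one spot: the tert-butoxy member carries a tert-butoxy group on C9, bound through its oxygen, and the cyanomethyl member carries a cyanomethyl group there, bound through its methylene carbon. Everything else in the drawings is shared. Each reactant is a four-membered ring ketone with a methoxy group on the ring. Going round the ring, C5 bears the methoxy group and is double-bonded to C2, C2 bears a hydrogen and joins the carbonyl carbon C3, and C9 links C3 back to C5, with one hydrogen and the varied group on it. In both reactions one ring bond breaks, C3-C9, and the ring opens. C5-C9 rises to a double bond. C2-C5 drops to a single bond. C3-C2 rises to a double bond, and C3 keeps its oxygen as the central carbon of a ketene. The changed group stands directly on C9, one end of the bond that breaks. Each product is an open chain: the ketene end runs through C2 to C5, which holds the methoxy group, and C9 at the alkene end holds a hydrogen and the tert-butoxy or cyanomethyl group.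

The energies at both levels rest on the geometries optimised at B3LYP-D3(BJ)/def2-SVP; a barrier means, for both members, the height above the reactant at its lowest located minimum; two barriers that lie 1.0 kcal/mol or less apart count as too close to call; the barriers are told in electronic energy, in the gas phase.

For the tert-butoxy member the barrier at B3LYP/def2-SVP is 31.4 kcal/mol, for the cyanomethyl member it is 28.2 kcal/mol, a gap of 3.2 kcal/mol with the cyanomethyl member as the lower.

The tert-butoxy member's barrier stands at 31.4 kcal/mol and the cyanomethyl member's at 27.2 kcal/mol at B3LYP-D3(BJ)/def2-SVP; between the two lies a gap of 4.2 kcal/mol, the cyanomethyl member being the lower.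

From B3LYP/def2-SVP to B3LYP-D3(BJ)/def2-SVP the tert-butoxy member's barrier moves by 0.0 kcal/mol and the cyanomethyl member's by -1.0 kcal/mol; with its sign, as the cyanomethyl member's barrier less the tert-butoxy member's, the gap reads -3.2 kcal/mol and then -4.2 kcal/mol: a move of 1.0 kcal/mol.

For the 350 pairs counted in this class, which 307 reactions make up, barriers move by 0.6 kcal/mol in the median, gaps by 0.3 kcal/mol, each taken without its sign; in eight of ten pairs the gap moves by 0.7 kcal/mol at most; among the 221 pairs with a called gap at B3LYP/def2-SVP the order is the same at B3LYP-D3(BJ)/def2-SVP for 211, the other way round for none and too close to call for 10; the count holds this pair too.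

If a further pair of this class is in question, the estimate of the gap at B3LYP-D3(BJ)/def2-SVP is the gap at B3LYP/def2-SVP, to within 0.7 kcal/mol in eight cases of ten; a barrier by itself moves by 0.6 kcal/mol in the median, at least twice as far as a gap (0.3 kcal/mol); how true either level is lies outside these numbers.

For this pair the gap's move is 1.0 kcal/mol: beyond the 0.7 kcal/mol of eight in ten; the pair's order holds: the cyanomethyl member has the lower barrier at B3LYP/def2-SVP and at B3LYP-D3(BJ)/def2-SVP.

How often such an estimate holds was counted on some computed cases of the class; for further cases it may hold less often.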